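Let us start with what all four paths share. The diene `C=C/C=C\OC(C)=O` meets the ring partner `O=C1C=CCO1`, and we label the reacting atoms on the board: `CC(=O)O/[CH:1]=[CH:2]\[CH:4]=[CH2:6].O=C1OC[CH:8]=[CH:5]1>>CC(=O)O[C@@H:1]1[CH:2]=[CH:4][CH2:6][C@H:5]2C(=O)OC[C@@H:8]12`. On the diene, C1 carries the acetoxy group and C6 is the methylene end. In the partner, C5 is bonded to the ring carbonyl carbon, and C8 is bonded to the ring methylene that carries the oxygen. Two bonds form on every path, and in all four the reacting atoms form a ring of six atoms at the transition state. C4-C2 rises to a double bond, while C6-C4, C2-C1 and C5-C8 each drop to a single bond.

Now the fork. Either C6 bonds to C5 and C1 to C8, the meta pairing, or C6 bonds to C8 and C1 to C5, the ortho pairing. Each pairing comes as endo and as exo. That gives us four products: `CC(=O)O[C@@H]1C=CC[C@H]2C(=O)OC[C@@H]12` for endo meta, `CC(=O)O[C@@H]1C=CC[C@@H]2COC(=O)[C@@H]21` for exo ortho, `CC(=O)O[C@H]1C=CC[C@H]2C(=O)OC[C@@H]12` for exo meta and `CC(=O)O[C@H]1C=CC[C@@H]2COC(=O)[C@@H]21` for endo ortho. We have three open questions. How far has each new bond come at the transition state? How high is each barrier? What sets the four transition states apart?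

We need a yardstick for the bonds: bond orders are Wiberg bond orders in the IAO basis, at B3LYP-D3(BJ)/def2-SVP. We also fix the convention for the heights: unless something else is named, an energy here is an electronic energy at ωB97M-V/def2-TZVP on geometries from B3LYP-D3(BJ)/def2-SVP in the gas phase, and a barrier is counted from the separated molecules.

We walk along each path in turn, beginning with endo meta. C6-C5 stands at 33% of its change in bond order at the transition state of the endo meta path, and C1-C8 stands at 40% of its change in bond order. The calculation assigns this path a 22.2 kcal/mol barrier in electronic energy above the separated molecules at ωB97M-V/def2-TZVP//B3LYP-D3(BJ)/def2-SVP in the gas phase on the endo meta path.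

Exo ortho comes next, with C6-C8 and C1-C5 as its new bonds. C6-C8 stands at 49% of its change in bond order at the transition state of the exo ortho path, and C1-C5 stands at 29% of its change in bond order. This path has a 22.7 kcal/mol barrier in electronic energy above the separated molecules at ωB97M-V/def2-TZVP//B3LYP-D3(BJ)/def2-SVP in the gas phase on the exo ortho path.

Exo meta forms the same two bonds as endo meta. C6-C5 stands at 35% of its change in bond order at the transition state of the exo meta path, and C1-C8 stands at 39% of its change in bond order. Here the computed value is a 23.6 kcal/mol barrier in electronic energy above the separated molecules at ωB97M-V/def2-TZVP//B3LYP-D3(BJ)/def2-SVP in the gas phase on the exo meta path.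

Endo ortho forms the same two bonds as exo ortho. C6-C8 stands at 43% of its change in bond order at the transition state of the endo ortho path, and C1-C5 stands at 30% of its change in bond order. This one shows a 22.9 kcal/mol barrier in electronic energy above the separated molecules at ωB97M-V/def2-TZVP//B3LYP-D3(BJ)/def2-SVP in the gas phase on the endo ortho path.

Now we set the barriers side by side. The barrier in electronic energy above the separated molecules at ωB97M-V/def2-TZVP//B3LYP-D3(BJ)/def2-SVP in the gas phase of the exo ortho path and that of the endo meta path lie 0.5 kcal/mol apart, which counts as about the same. The endo meta path and the exo ortho path lie too close to name a winner.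

What about the two remaining paths? From the exo meta path to the endo meta path the barrier in electronic energy above the separated molecules at ωB97M-V/def2-TZVP//B3LYP-D3(BJ)/def2-SVP in the gas phase goes down by 1.4 kcal/mol, from 23.6 kcal/mol to 22.2 kcal/mol. Turning to the ortho pair, the barrier in electronic energy above the separated molecules at ωB97M-V/def2-TZVP//B3LYP-D3(BJ)/def2-SVP in the gas phase on the exo ortho path, 22.7 kcal/mol, and that on the endo ortho path, 22.9 kcal/mol, are about the same. Across all four, the board shows a range of 1.4 kcal/mol between the lowest and the highest value of the barrier in electronic energy above the separated molecules at ωB97M-V/def2-TZVP//B3LYP-D3(BJ)/def2-SVP in the gas phase in the series.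

What sets the transition states apart? We can begin with how evenly the two new bonds form on each path. In rising order of the synchronicity at the transition state: the exo ortho path, 0.73; the endo ortho path, 0.82; the endo meta path, 0.91, and the exo meta path, 0.95, about the same. Taking the two paths with a clear statement on their bonds, at the transition state of the exo ortho path, C6-C8 is further along than C1-C5. As for the other, at the transition state of the exo meta path, C1-C8 and C6-C5 are about equally far along.

Where on the way to the products do the saddle points stand? The transition state is early in all four paths.

And the products themselves? In rising order of the reaction energy in electronic energy between the separate, relaxed molecules of the two sides at ωB97M-V/def2-TZVP//B3LYP-D3(BJ)/def2-SVP in the gas phase: the exo meta path, -43.5 kcal/mol, and the endo meta path, -43.3 kcal/mol, and the endo ortho path, -43.1 kcal/mol, about the same; the exo ortho path, -41.7 kcal/mol.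

To finish, we write up the close pair once again: a 15.5 kcal/mol barrier in electronic energy above the separated molecules at B3LYP-D3(BJ)/def2-SVP in the gas phase on the endo meta path, beside a 15.1 kcal/mol barrier in electronic energy above the separated molecules at B3LYP-D3(BJ)/def2-SVP in the gas phase on the exo ortho path.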